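What sits on or next to the reacting atoms? The step as drawn is `COC(=O)[C:4]1=[CH:8][C@H:7]2C[C@@](C)(OC)[C@@H:1]1[O:6][C:5]2=O>>COC(=O)[C:4]1=[CH:1][C@](C)(OC)C[CH:7]=[CH:8]1.O=[C:5]=[O:6]`. C1 and C7 are the two bridgehead carbons of the reactant, and each of them carries one hydrogen. C1 bears the ring oxygen O6, and C7 bears the carbonyl carbon C5. C4, a neighbour of C1, carries the methyl ester group. The other neighbour of C1 is a quaternary carbon with a methyl group and a methoxy group on it. C8, a neighbour of C7, carries one hydrogen, and the other neighbour of C7 is a methylene group, which links it to that quaternary carbon.

What skeleton do these atoms make? Six carbons form one ring: C4, C8, C7, the methylene carbon, the quaternary carbon and C1. Its one carbon-carbon double bond joins C4 and C8. From C1 across to C7 runs a bridge of two atoms, O6 and C5, and C5 also holds a doubly bonded oxygen of its own. This bridge makes the molecule bicyclic.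

The step drawn here, read from left to right, is a retro-Diels-Alder loss of carbon dioxide from the bicyclic adduct of a 2-pyrone and an alkene.

Which bonds change? Two bonds break, and no new link joins atoms that stood apart in the reactant. C7-C5 breaks. C1-O6 breaks. The bridge then leaves as `O=[C:5]=[O:6]`, and O6-C5 gains double-bond character.

What remains of the ring? The same six carbons stay joined in `COC(=O)[C:4]1=[CH:1][C@](C)(OC)C[CH:7]=[CH:8]1`. C4-C1 rises to a double bond. C7-C8 rises to a double bond. C8-C4 drops to a single bond. The two new double bonds adjoin each other through C4 and C8, and the ring holds them in a row of four carbons: C1, C4, C8 and C7.

Where do the groups end up? The ester group stays on C4, which is now an inner carbon of that row. The methyl and methoxy groups stay on the quaternary carbon, now a neighbour of the doubly bonded C1. The methylene group is now a neighbour of the doubly bonded C7, and C1 and C7 each keep their one hydrogen.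

How far along its path does the saddle point of this step lie?

How far a bond has come means the share that it has made of its change in Wiberg bond order between the path's two ends; energies are electronic, at B3LYP-D3(BJ)/def2-SVP, in the gas phase, counted from the minimum at the reactant end of the path. 34.3 kcal/mol up to the saddle point, -5.0 kcal/mol from end to end of the path. The saddle point has C7-C5 at 1.84 Å (bond order 0.53) and C1-O6 at 2.14 Å (bond order 0.28).

The 246 steps of its class, computed alike, have a median of 54% for how far the two breaking bonds have come at the saddle point, and eight of ten lie between 53% and 55%; here it is 56% on the mean: this step lies at the upper edge of that span, within a point of its end. These steps split at their median reaction energy, -9.5 kcal/mol: the more downhill half has its saddle points at a median of 54%, the other half at 54%: within a point of each other: in this class the two halves do not part; this step is of the less downhill half. Beside two other classes computed alike, from the most downhill on, each with its median reaction energy and the median of how far the bonds have come at its saddle points: an uncatalysed four-centre hydrosilylation of a carbonyl group, 44 steps: -36.5 kcal/mol, 42%; this step's class, 246 steps: -9.5 kcal/mol, 54%; a retro-hetero-Diels-Alder loss of carbon dioxide from a 3,6-dihydro-2-pyranone to a diene, 494 steps: -0.4 kcal/mol, 53%.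

In 0 of every 100 steps of this step's class the bond that stands in C7-C5's place is further along at the saddle point than the one in C1-O6's, in 100 the other way round; in 0 the two are level or no call can be made; in this step C1-O6 is the further along. On a next step of this step's class allow for one point to either side of the class's median: eight of ten or more of its steps lie within that.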